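Which bonds change in `C=[C:7]1[CH-:9][C@@H:8](C)[N@+:6]1(C)N>>C=[C:7](/[CH:9]=[CH:8]/C)[N:6](C)N`, and how high is the barrier of this step? What changes in this step is this: a carbon-nitrogen bond breaks and a carbon-carbon single bond becomes a double bond; the class of this step holds steps that start from one molecule, taken from a public data set and computed anew, that share one pattern of such changes with it. Of a structure only the changing bonds, and which of them have an atom in common, decide on membership; 10 non-hydrogen atoms is the largest member's size.

C8 bears a methyl group and a hydrogen, and it is bonded to N6 and C9. N6 bears a methyl group and an amino group, is also bonded to C7, and carries a formal positive charge. C9 bears one hydrogen and a formal negative charge, and it links C8 to C7. C7 bears an exocyclic methylene group. The reactant is a single neutral molecule built on a four-membered ring of one nitrogen and three carbons, with an opposite formal charge on each of two ring atoms that are not bonded to each other. In the step, N6-C8 breaks and the ring opens. C9-C8 rises to a double bond. The product is an open chain with no formal charges. Its new double bond is drawn trans, with the methyl group on C8 and with C7 on C9, and it forms a diene with the methylene group on C7. N6 is a neutral nitrogen bearing C7, its methyl group and its amino group, and C9 bears one hydrogen and no charge.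

The two barriers told here count from the minimum at the reactant end of the path; in this class one molecule passes through the saddle point; all at B3LYP-D3(BJ)/def2-SVP in the gas phase, the geometries and harmonic frequencies too. Vibrations keep half a quantum each even at absolute zero: the zero-point energy; its change on the way to the saddle point goes into the barrier. With zero-point energy the barrier of this step reads 5.1 kcal/mol, in electronic energy 6.4 kcal/mol: they differ by the correction, -1.3 kcal/mol. Over 74 counted steps of the class: a median correction of -1.1 kcal/mol, -1.4 kcal/mol to -0.7 kcal/mol for four in five; this step's correction lies inside that range. The rule to carry over: electronic barrier less 1.1 kcal/mol gives the barrier with zero-point energy, within 0.4 kcal/mol for at least four in five counted steps. Here: 5.3 kcal/mol with the median correction, 5.1 kcal/mol by the calculation: 0.2 kcal/mol apart, inside the margin.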